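On seeing `C=CC[N:5]=[N+:3]=[N-:6].c1cc([C:8]#[CH:1])co1>>C=CC[n:5]1[n:3][n:6][c:8](-c2ccoc2)[cH:1]1`, the forecaster judged that neither molecule would be strongly activated. As drawn, from left to right, this step is a 1,3-dipolar cycloaddition of an azide to an alkyne. Partner A is `C=CC[N:5]=[N+:3]=[N-:6]`, which bears N3, N5 and N6, and partner B is `[CH:1]#[C:8]c1ccoc1`, which bears C1 and C8.

In the drawn structures N5 carries the allyl group and N3 stands in the middle of the nitrogen chain, with N6 at its free end. C1 is the terminal alkyne carbon with its hydrogen, and C8 carries the furan ring. N5-C1 forms and N6-C8 forms, so a five-membered ring closes in the product, with the allyl group on N5 and the furan ring on C8.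

The forecaster reasoned that the azide would have to bend and that the alkyne would have to distort before the new bonds could gain enough overlap. It argued that the new bonds would need to pay back that distortion cost. The height of the barrier was expected to come from this payment. The forecaster expected the two forming bonds to be out of step. N5-C1 should run ahead at the terminal, less substituted carbon. N6-C8 should lag at the carbon bearing the furan ring. The N5-C1 distance should therefore be the shorter of the two at the saddle point. The forecaster inferred an early transition state from two things. Both distances should stay well beyond final bond lengths, and the step should be strongly exothermic.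

The computed saddle point carries a single imaginary frequency of 411i cm-1. That mode involves both pairs of atoms that meet. Of the stretching of the two forming bonds in the imaginary mode, N5-C1 makes up 43%, and of the stretching of the two forming bonds in the imaginary mode, N6-C8 makes up 57%. Turning to the distances, the optimised structure has N5-C1 at 2.16 Å at the transition state. The forecast of 2.15 Å for N5-C1 turned out 0.01 Å too short, which counts as a hit. For the other pair of atoms, the calculation places N6-C8 at 2.25 Å. The forecast of 2.30 Å for N6-C8 turned out 0.05 Å too long, which counts as a hit. For scale, the closed ring shows N5-C1 at 1.36 Å at the product end of the path and N6-C8 at 1.37 Å.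

Distances alone leave open how much bonding exists at the saddle point. For that question, the charges are IAO charges and the bond orders are of Wiberg's kind, in the IAO basis, at B3LYP-D3(BJ)/def2-SVP. The two new contacts stand at an N5-C1 bond order of 0.29 at the transition state and an N6-C8 bond order of 0.27. Within the nitrogen chain the structure has an N5-N3 bond order of 1.46 and an N3-N6 bond order of 2.13. Between the alkyne carbons it has a C1-C8 bond order of 2.47. Against the whole path, N5-C1 stands at 23% of its change in bond order, and N6-C8 stands at 21% of its change in bond order. The blind forecast that the transition state would be early holds: the saddle point is early.

The charges of the two outer nitrogens can be read in the same way. At the nitrogen with the allyl group, the calculation sets -0.29 e on N5 at the reactant end of the path beside -0.19 e on N5 at the transition state. At the free end of the chain, it sets -0.20 e on N6 at the reactant end of the path beside -0.17 e on N6 at the transition state.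

What remains is the energy of all this. Energies are given in electronic energy at ωB97M-V/def2-TZVP//B3LYP-D3(BJ)/def2-SVP in the gas phase and a barrier is counted from the separated molecules, unless something else is named. Dividing the saddle point into its two partners, the calculation finds that the electronic distortion energy of partner A at B3LYP-D3(BJ)/def2-SVP in the gas phase, 17.6 kcal/mol, is larger than that of partner B, 8.7 kcal/mol. Opposite those costs stands an electronic interaction energy of -13.1 kcal/mol between the two distorted partners at the transition state at B3LYP-D3(BJ)/def2-SVP in the gas phase. Between the two ends of the step lies a reaction energy of -75.3 kcal/mol between the separate, relaxed molecules of the two sides, in electronic energy at ωB97M-V/def2-TZVP//B3LYP-D3(BJ)/def2-SVP in the gas phase.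

At B3LYP-D3(BJ)/def2-SVP, in electronic energy, a conductor-like polarizable continuum model of acetonitrile in place of the gas phase raises the barrier, counted from the separated molecules, by 1.9 kcal/mol. At B3LYP-D3(BJ)/def2-SVP, in electronic energy, the SMD (solvation model based on density) continuum model of acetonitrile in place of the gas phase moves the barrier, counted from the separated molecules, by 0.4 kcal/mol: the two values count as about the same.

The remaining question is the height of the barrier. Level after level on the same structures (the saddle point and the minima on both sides, from B3LYP-D3(BJ)/def2-SVP), the barrier in electronic energy above the separated molecules in the gas phase reads 13.1 kcal/mol at B3LYP-D3(BJ)/def2-SVP, 12.5 kcal/mol at B3LYP-D3(BJ)/6-31G(d), 17.5 kcal/mol at B3LYP-D3(BJ)/def2-TZVP, 17.1 kcal/mol at ωB97X-D/def2-SVP and 19.2 kcal/mol at ωB97M-V/def2-TZVP. The blind forecast of 25.0 kcal/mol for the barrier in electronic energy above the separated molecules at ωB97M-V/def2-TZVP//B3LYP-D3(BJ)/def2-SVP in the gas phase turned out 5.8 kcal/mol too high.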